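The bonds to be made and broken are named by the atom labels of this reaction: `c1ccc([N-:1][N+:5]#[CH:7])cc1.C[C@H](C(F)(F)F)[CH:3]=[O:9]>>C[C@H](C(F)(F)F)[C@@H:3]1[N:1](c2ccccc2)[N:5]=[CH:7][O:9]1`.

As drawn, from left to right, this step is a 1,3-dipolar cycloaddition of a nitrile imine to a carbonyl group.

Which molecule brings which atoms? The nitrile imine `[CH:7]#[N+:5][N-:1]c1ccccc1` brings a chain of three atoms: N1, N5 and C7. N1 bears the phenyl ring and a formal negative charge, N5 bears a formal positive charge, and C7 bears one hydrogen and a triple bond to N5.

What does the other partner bring? The aldehyde `C[C@@H]([CH:3]=[O:9])C(F)(F)F` brings C3 and O9, joined by a double bond. C3 bears one hydrogen and a side chain, a stereocentre with a methyl group, a trifluoromethyl group and a hydrogen.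

Which bonds form? Two do: C7-O9 joins the carbon end of the chain to the carbonyl oxygen, and N1-C3 joins the nitrogen end of the chain to the carbonyl carbon.

Which bonds change their order in the drawing? C7-N5 drops to a double bond, and O9-C3 drops to a single bond.

What is new in the product `C[C@@H]([C@H:3]1[O:9][CH:7]=[N:5][N:1]1c1ccccc1)C(F)(F)F`? It has a ring of five atoms, closed through both new bonds. C3 is a new stereocentre and bears O9, N1, a hydrogen and the side chain. C7 bears O9 and its hydrogen, and N1 and N5 carry no formal charge.

Both barriers start from the separated molecules; B3LYP-D3(BJ)/def2-SVP, gas phase, is the level of geometries, harmonic frequencies and energies alike; in this class two molecules meet at the saddle point. The energy that vibrations keep at absolute zero, the zero-point energy, differs between starting point and saddle point: that difference is added to the electronic barrier. +1.3 kcal/mol: that is the correction of this step, whose barrier is 2.2 kcal/mol in electronic energy and 3.5 kcal/mol with zero-point energy. Counted over 60 of the class's steps, the correction has a median of +1.3 kcal/mol; the middle four fifths reach from +0.7 kcal/mol to +1.8 kcal/mol; the step told here lies inside that range. The rule to carry over: electronic barrier plus 1.3 kcal/mol gives the barrier with zero-point energy, within 0.6 kcal/mol for at least four in five counted steps. Checked on this step itself: 3.5 kcal/mol from the rule, 3.5 kcal/mol from the calculation, a distance of 0.0 kcal/mol, inside the margin.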